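In `CO/[C:2](=[N:1]\C)[N-:9][N+:8]#[C:6]c1ccc(C(F)(F)F)cc1>>CO[c:2]1[n:1](C)[c:6](-c2ccc(C(F)(F)F)cc2)[n:8][n:9]1`, the atom C6 carries an aryl ring with a trifluoromethyl group and is triply bonded to N8, which bears a formal positive charge. N9 bears the formal negative charge and links N8 to C2. C2 holds a methoxy group and is double-bonded to N1, which holds a methyl group. C6 and N1 stand at the two ends of this open chain, and C6-N1 is the bond that forms. The drawn product contains a five-membered ring. As drawn, from left to right, this step is a ring closure of an N-imidoyl nitrile imine to a 4H-1,2,4-triazole. How high is the saddle point between the two structures? What becomes of that height when the kind of energy, the level of theory or the medium is varied?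

Unless something else is named, an energy here is an electronic energy at ωB97M-V/def2-TZVP on geometries from B3LYP-D3(BJ)/def2-SVP in the gas phase and a barrier is counted from the reactant at its lowest located minimum. For the closure onto N1, the calculation gives a 4.7 kcal/mol barrier at ωB97M-V/def2-TZVP//B3LYP-D3(BJ)/def2-SVP in the gas phase, in electronic energy, above the reactant at its lowest located minimum. The first correction brings a 4.3 kcal/mol barrier at ωB97M-V/def2-TZVP//B3LYP-D3(BJ)/def2-SVP in the gas phase, in electronic energy with zero-point energy, above the reactant at its lowest located minimum. The next kind of energy brings a 3.8 kcal/mol barrier at ωB97M-V/def2-TZVP//B3LYP-D3(BJ)/def2-SVP in the gas phase, in enthalpy, above the reactant at its lowest located minimum. The same saddle point then stands at a 5.3 kcal/mol barrier at ωB97M-V/def2-TZVP//B3LYP-D3(BJ)/def2-SVP in the gas phase, in free energy (harmonic, 1 atm), above the reactant at its lowest located minimum. The treatment of the low modes brings a 5.1 kcal/mol barrier at ωB97M-V/def2-TZVP//B3LYP-D3(BJ)/def2-SVP in the gas phase, in free energy (low modes after Grimme, 1 atm), above the reactant at its lowest located minimum. The standard state of a dissolved species is the reference concentration at which its free energy is counted. With that reference, the harmonic treatment yields a 5.3 kcal/mol barrier at ωB97M-V/def2-TZVP//B3LYP-D3(BJ)/def2-SVP in the gas phase, in free energy (harmonic, 1 M), above the reactant at its lowest located minimum. The treatment of the low modes yields a 5.1 kcal/mol barrier at ωB97M-V/def2-TZVP//B3LYP-D3(BJ)/def2-SVP in the gas phase, in free energy (low modes after Grimme, 1 M), above the reactant at its lowest located minimum.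

The level of theory is the next thing to vary, on unchanged geometries. With the saddle point and the minima on both sides kept as optimised at B3LYP-D3(BJ)/def2-SVP, the barrier in electronic energy above the reactant at its lowest located minimum in the gas phase comes to 5.4 kcal/mol at B3LYP-D3(BJ)/def2-SVP, 6.2 kcal/mol at M06-2X/6-31G(d), 5.4 kcal/mol at ωB97X-D/6-311+G(d,p), 5.8 kcal/mol at ωB97X-D/def2-TZVP and 4.7 kcal/mol at ωB97M-V/def2-TZVP. Each of the other levels can then be set against the level of the geometry. For the first of them, from B3LYP-D3(BJ)/def2-SVP to M06-2X/6-31G(d)//B3LYP-D3(BJ)/def2-SVP the barrier, counted from the reactant at its lowest located minimum, moves by 0.8 kcal/mol: the two values count as about the same; both barriers are in electronic energy in the gas phase. For the second, from B3LYP-D3(BJ)/def2-SVP to ωB97X-D/6-311+G(d,p)//B3LYP-D3(BJ)/def2-SVP the barrier, counted from the reactant at its lowest located minimum, moves by 0.0 kcal/mol: the two values count as about the same; both barriers are in electronic energy in the gas phase. For the third, from B3LYP-D3(BJ)/def2-SVP to ωB97X-D/def2-TZVP//B3LYP-D3(BJ)/def2-SVP the barrier, counted from the reactant at its lowest located minimum, moves by 0.4 kcal/mol: the two values count as about the same; both barriers are in electronic energy in the gas phase.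

The medium comes last. For the first continuum treatment, at B3LYP-D3(BJ)/def2-SVP, in electronic energy, a conductor-like polarizable continuum model of acetonitrile in place of the gas phase raises the barrier, counted from the reactant at its lowest located minimum, by 1.3 kcal/mol. For the second, at B3LYP-D3(BJ)/def2-SVP, in electronic energy, the SMD (solvation model based on density) continuum model of acetonitrile in place of the gas phase raises the barrier, counted from the reactant at its lowest located minimum, by 1.7 kcal/mol. For the third, at B3LYP-D3(BJ)/def2-SVP, in electronic energy, a conductor-like polarizable continuum model of toluene in place of the gas phase moves the barrier, counted from the reactant at its lowest located minimum, by 0.7 kcal/mol: the two values count as about the same.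

The step has a -51.4 kcal/mol reaction energy at B3LYP-D3(BJ)/def2-SVP in the gas phase, in electronic energy, between the minima at the two ends of the path. It also has a -59.4 kcal/mol reaction energy at ωB97M-V/def2-TZVP//B3LYP-D3(BJ)/def2-SVP in the gas phase, in electronic energy, between the minima at the two ends of the path.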